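`C/[C:6](C1OCCO1)=[S+:3]\[O-:8].FC(F)[C:7]#[CH:9]`

Five atoms make up the ring in which the bonds change: C6, S3, O8, C9 and C7. The step as drawn is `C/[C:6](C1OCCO1)=[S+:3]\[O-:8].FC(F)[C:7]#[CH:9]>>C[C@@:6]1(C2OCCO2)[S:3][O:8][CH:9]=[C:7]1C(F)F`. As drawn, from left to right, this step is a 1,3-dipolar cycloaddition of a sulfine (a thiocarbonyl oxide) to an alkyne.

On the left stands the sulfine. C6 carries a methyl group and a ring with two oxygens, and it is double-bonded to S3. S3 holds O8, with a formal plus on S3 and a formal minus on O8. On the right stands the alkyne, with C7 triple-bonded to C9. C7 carries the difluoromethyl group and C9 carries a hydrogen.

Reading across the arrow, two bonds form: C6-C7 and O8-C9. The oxygen goes to the carbon with the hydrogen, and C6 goes to the carbon with the difluoromethyl group. C6-S3 drops to a single bond, and C7-C9 drops to a double bond. S3-O8 is drawn single on both sides. On the right of the arrow the formal charges are gone, and C6 carries four single bonds, with the methyl group and the oxygen-bearing ring still on it.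

Three things are open for anyone planning to make this ring. Where along the path does the transition state lie? How high is it? And do the two new bonds change together or one after the other?

For the path itself, what follows is electronic energy at B3LYP-D3(BJ)/def2-SVP in the gas phase wherever nothing else is named, with each barrier counted from the complex of the two partners. Bond orders are Wiberg bond orders in the IAO basis. The two places to look at are the gap between C6 and C7 and the gap between O8 and C9. At 26% of the stretch of the path in which the bonds change the electronic energy at B3LYP-D3(BJ)/def2-SVP in the gas phase is 17.8 kcal/mol above the complex of the two partners, with C6-C7 at 2.45 Å (bond order 0.16), O8-C9 at 2.22 Å (0.20).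

The next place to look at is the top of the path. The transition state comes at 39% of the stretch of the path in which the bonds change. Its height in the calculation is a 20.0 kcal/mol barrier in electronic energy above the complex of the two partners at B3LYP-D3(BJ)/def2-SVP in the gas phase. A second calculation on that geometry gives a 27.6 kcal/mol barrier in electronic energy above the complex of the two partners at ωB97M-V/def2-TZVP//B3LYP-D3(BJ)/def2-SVP in the gas phase. Judged by how far the bond changes have come, the transition state is early.

Now the two new bonds, taken as a pair. O8-C9 and C6-C7 are about equally far along at the transition state. Over the stretch as a whole, C6-C7 is half changed at 52% of the stretch of the path in which the bonds change, and O8-C9 is half changed at 52% of that stretch. The path has a single stage.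

Past the top, the two gaps are worth a second look. At 74% of the stretch of the path in which the bonds change the electronic energy at B3LYP-D3(BJ)/def2-SVP in the gas phase is 7.6 kcal/mol below the complex of the two partners, with C6-C7 at 1.93 Å (bond order 0.78), O8-C9 at 1.60 Å (0.89). The point at 74% of that stretch is not the path's end: its energy stands 51.9 kcal/mol above the minimum at the product end of the path. The step shows a reaction energy of -59.5 kcal/mol in electronic energy between the minima at the two ends of the path at B3LYP-D3(BJ)/def2-SVP in the gas phase. A basis as small as def2-SVP describes oxidised sulfur poorly. This step's reaction energy is better taken from ωB97M-V/def2-TZVP, which on the same geometries gives -50.7 kcal/mol.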